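A methyl group and a cyano group share one carbon of a cyclobutane ring in `C[C:6]1([C:9]#[N:4])CCC1>>C[C:6]1([N+:4]#[C-:9])CCC1`. A carbon-nitrogen bond forms and a carbon-carbon bond breaks: this step and the other members of its class, steps that start from one molecule, taken from two public data sets and computed anew, share this pattern of bonds. Of a structure only the changing bonds, and which of them have an atom in common, decide on membership; 10 non-hydrogen atoms is the largest member's size.

What is the reactant, `C[C:6]1([C:9]#[N:4])CCC1`, at its reacting atoms? The ring has four carbon atoms, all joined by single bonds. C6 is the ring carbon that carries both substituents, and its four bonds all go to carbon: two into the ring, one to the methyl group and one to C9. C9 bears no hydrogen and is joined to N4 by a triple bond. N4 is the terminal atom of the cyano group and carries no formal charge. The two ring methylene groups next to C6 bear two hydrogens each.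

Which bonds change? C6 is the atom common to both: C6-C9 breaks and C6-N4 forms. The cyano group exchanges the end by which it is attached to the ring.

What is new in the product, `[C-:9]#[N+:4][C:6]1(C)CCC1`? C6 now bears N4 in an isocyanide group. N4 carries a formal positive charge, and C9, now the terminal atom, carries a formal negative charge.

Barriers from the minimum at the reactant end of the path, in electronic energy, in the gas phase, on geometries optimised at B3LYP-D3(BJ)/def2-SVP.

From B3LYP/def2-SVP to B3LYP-D3(BJ)/def2-SVP this step's barrier goes from 62.6 kcal/mol to 62.0 kcal/mol: by -0.6 kcal/mol. For that change the class's median is -0.3 kcal/mol over 297 steps computed alike; eight of ten lie between -1.0 kcal/mol and +0.4 kcal/mol; this step lies inside that span. A small median move, -0.3 kcal/mol: what counts on a next step of this class computed alike is the allowance, 0.7 kcal/mol around the barrier at B3LYP/def2-SVP with the median added: it held in eight of ten or more of these steps. With nothing added this step's barriers at B3LYP/def2-SVP and at B3LYP-D3(BJ)/def2-SVP lie 0.6 kcal/mol apart; the sum with the median, 62.3 kcal/mol, is 0.3 kcal/mol off, within the allowance. This step is one of the 297 steps counted.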